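`C[Si-:9](C)[S@H+:2]CC1CC1`

How does the hydrogen get from sulfur over to silicon in this adduct, and what does the move cost?

Two bonds are at stake: Si9-H2 forms and S2-H2 breaks, in the reaction `C[Si-:9](C)[S@H+:2]CC1CC1>>C[SiH:9](C)[S:2]CC1CC1`. Let us read the left side atom by atom, and take our time over it. Si9 carries two methyl groups and a formal negative charge, and it is bonded to S2. S2 carries a formal positive charge, and it holds H2 as well as a methylene end. That methylene end is joined to a ring of three carbon atoms, and the ring appears unchanged on the right side. On the right side the formal charges are gone. There Si9 holds the former H2, its two methyl groups and S2, while S2 holds Si9 and the methylene end. Si9 and S2 are linked on both sides as drawn, so H2 is the one atom that changes its neighbours. Keep these labels in mind, since every stage of the walk below uses them.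

As drawn, from left to right, this step is a shift of a hydrogen from sulfur to silicon in the Lewis adduct of a silylene with a single thiol molecule, the second half of the insertion into the S-H bond, computed in the gas phase.

You asked about the route as well as the cost, and we will reach both. Two remarks on vocabulary come beforehand. By bond order is meant the Wiberg bond order in the IAO basis, by charge the IAO charge. Likewise, unless the sentence names something else, read every energy as electronic energy at B3LYP-D3(BJ)/def2-SVP in the gas phase and every barrier as measured from the minimum at the reactant end of the path.

Begin with H2, and hold Si9 and S2 in view as its two partners. 3% of the way along the stretch of the path in which the bonds change, the electronic energy at B3LYP-D3(BJ)/def2-SVP in the gas phase lies 5.4 kcal/mol above the minimum at the reactant end of the path; Si9-H2 measures 2.36 Å (bond order 0.05), S2-H2 measures 1.37 Å (0.91).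

Now for the cost. How high is the barrier for H2 to pass from S2 to Si9? The calculation finds a 10.1 kcal/mol barrier at B3LYP-D3(BJ)/def2-SVP in the gas phase, in electronic energy, above the minimum at the reactant end of the path. Beside it stands a 13.6 kcal/mol barrier at ωB97M-V/def2-TZVP//B3LYP-D3(BJ)/def2-SVP in the gas phase, in electronic energy, above the minimum at the reactant end of the path.

Next, the route. The path has a single stage. Where does the transition state lie along that route? The transition state comes at 61% of the stretch of the path in which the bonds change. Judged by how far the bond changes have come at the transition state, 56% on average (under 40% early, over 60% late), the transition state is central; the per cent of the stretch says where it lies on the way, which is another measure.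

Return to the two bonds you have been watching, Si9-H2 and S2-H2, and read them at that same point. 61% of the way along the stretch of the path in which the bonds change, the electronic energy at B3LYP-D3(BJ)/def2-SVP in the gas phase lies 10.1 kcal/mol above the minimum at the reactant end of the path; Si9-H2 measures 1.69 Å (bond order 0.50), S2-H2 measures 1.61 Å (0.45). The point at 61% of that stretch is not the path's end: its energy stands 62.8 kcal/mol above the minimum at the product end of the path. The step as a whole has a reaction energy of -52.7 kcal/mol at B3LYP-D3(BJ)/def2-SVP in the gas phase, in electronic energy, between the minima at the two ends of the path.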